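What can be trusted before any calculation? Only the drawing, so start there. The reactant `O=[C:9]1[CH:5]=[C:2](c2ccoc2)[C@H:1]1Cl` is a four-membered carbon ring, and its four ring atoms all carry something different. C9 is the carbonyl carbon, with its oxygen doubly bonded to it. C1, next to C9, holds a chlorine and a hydrogen. C2, the next ring atom, bears the furan ring. C5 holds one hydrogen and links C2 back to C9, and the ring's carbon-carbon double bond lies between C5 and C2.

The whole change as drawn is `O=[C:9]1[CH:5]=[C:2](c2ccoc2)[C@H:1]1Cl>>O=[C:9]=[CH:5]/[C:2](c1ccoc1)=[CH:1]/Cl`.

As drawn, from left to right, this step is an electrocyclic ring opening of a cyclobutenone to a vinylketene.

Read the two sides against each other, and what has to happen? C9-C1 breaks, and no new bond forms anywhere. C9-C5 rises to a double bond, C2-C1 rises to a double bond, and C5-C2 drops to a single bond. The four ring atoms end up as an open chain, with the oxygen on C9 at one end and the chlorine on C1 at the other.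

What can be said of the course of this change from the structures alone? The forecaster reasoned that the change should be concerted, with one bond breaking and none forming. It expected one smooth stage. The forecaster concluded that the transition state should be central, roughly midway through the reorganisation. It expected the chlorine on C1 to rotate outward and reasoned that this should lower the barrier. The forecaster argued that the furan ring on C2 should stabilise the transition state somewhat through conjugation. The barrier was expected to come out lowered by these effects.

Each of those claims needs a number, and a number needs a definition. What is being counted, and from where? What follows is electronic energy at B3LYP-D3(BJ)/def2-SVP in the gas phase wherever nothing else is named, with each barrier counted from the minimum at the reactant end of the path. And how is the state of a bond to be judged? By bond order is meant the Wiberg bond order in the IAO basis.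

The distance to watch on the way up is C9-C1, the one bond that breaks. At 49% of the stretch of the path in which the bonds change the electronic energy at B3LYP-D3(BJ)/def2-SVP in the gas phase is 19.3 kcal/mol above the minimum at the reactant end of the path, with C9-C1 at 1.93 Å (bond order 0.63). What does the breaking bond say on its own account? C9-C1 reaches half of its change at 60% of the stretch of the path in which the bonds change. Where on that stretch does the saddle point lie? The transition state comes at 65% of that stretch.

Next, the position of the saddle point. The blind forecast that the transition state would be central holds: judged by how far the bond changes have come, the transition state is central.

How high does that saddle point stand, and what does a second level of theory say? The climb comes out as a barrier of 23.3 kcal/mol in electronic energy above the minimum at the reactant end of the path at B3LYP-D3(BJ)/def2-SVP in the gas phase. Beside it stands a barrier of 26.5 kcal/mol in electronic energy above the minimum at the reactant end of the path at ωB97M-V/def2-TZVP//B3LYP-D3(BJ)/def2-SVP in the gas phase. As for the barrier, the blind forecast of 26.0 kcal/mol for the barrier in electronic energy above the minimum at the reactant end of the path at B3LYP-D3(BJ)/def2-SVP in the gas phase came out 2.7 kcal/mol too high.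

And the shape of the profile as a whole, is there any intermediate to look for along it? The blind forecast that the path would run in one stage holds: the path has a single stage.

One question remains for the breaking bond: what does C9-C1 look like on the other side of the saddle point? At 97% of the stretch of the path in which the bonds change the electronic energy at B3LYP-D3(BJ)/def2-SVP in the gas phase is 14.1 kcal/mol above the minimum at the reactant end of the path, with C9-C1 at 2.48 Å (bond order 0.09). The point at 97% of that stretch is not the path's end: its energy stands 11.2 kcal/mol above the minimum at the product end of the path. The calculation finds a 2.9 kcal/mol reaction energy in electronic energy between the minima at the two ends of the path at B3LYP-D3(BJ)/def2-SVP in the gas phase.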